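In the reaction `O=[c:1]1[o:5][c:6](-c2ccccc2)[n:9][n:4]1-c1cc(F)cc(F)c1>>O=[C:1]=[O:5].Fc1cc(F)cc([N-:4][N+:9]#[C:6]c2ccccc2)c1`, two bonds have to break, C6-O5 and N4-C1, and no pair of unbonded atoms has to be joined. What has to be made is bond order: C1-O5 rises to a double bond, and C6-N9, a double bond in the ring as drawn, rises to a triple bond. The reactant is a five-membered ring of C1, O5, C6, N9 and N4. C1 is the carbonyl carbon, bonded to O5 and N4 in the ring and to an oxygen outside it. C6 stands between O5 and N9 and bears a phenyl group. N4 stands between C1 and N9 and bears a phenyl ring with two fluorines, both meta to N4.

Cutting C6-O5 and N4-C1 divides the ring into two fragments. One holds C1 and O5, and with the carbonyl oxygen on C1 it is carbon dioxide, in which C1 has a double bond to each oxygen. The other holds C6, N9 and N4 as an open chain, with the phenyl group at C6 and the difluorophenyl group at N4. The nitrogen-nitrogen bond is single on both sides of the arrow. The reactant as drawn carries no formal charges, while in the chain N4 is negative and N9 is positive.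

Curved arrows give the electron count. The pair of N4-C1 stays on N4 and gives it the negative charge. The pair of C6-O5 passes to O5, whose lone pair becomes the second C1-O5 bond. A lone pair of N9 becomes the third C6-N9 bond, and N9 takes the positive charge. All of these changes belong to this one step, from the ring to the two products. How high is the saddle point that separates them?

Each number in a solvent rests on single points at the gas-phase geometries, in electronic energy at B3LYP-D3(BJ)/def2-SVP, and is set against the gas phase; the barrier is counted from the minimum at the reactant end of the path; up to 0.5 kcal/mol counts as about the same. The calculation finds a barrier of 53.0 kcal/mol in the gas phase for this step. In acetonitrile the conductor-like model lowers the barrier by 2.6 kcal/mol and SMD lowers it by 2.3 kcal/mol. In toluene the conductor-like model lowers the barrier by 1.3 kcal/mol and SMD lowers it by 1.0 kcal/mol. Acetonitrile leaves the barrier 1.3 kcal/mol below where toluene leaves it, both in the conductor-like model. By charge is meant the IAO charge. As drawn, the labelled atoms are C1, O5, C6, N9 and N4 of the ring: at them C6-O5 and N4-C1 break, C1-O5 rises to a double bond and C6-N9 rises to a triple bond. Signs aside, the labelled atoms bear about as much charge at the transition state as at the reactant end of the path. Take 100 steps computed alike whose labelled atoms bear about as much charge, signs aside, at the transition state: acetonitrile in the conductor-like model lowers the barrier in 46 of them, leaves it about the same in 36 and raises it in 18; this step is among the 46 with the lower barrier; in SMD acetonitrile lowers this step's barrier.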